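`C/[N:7]=[C:9](\C(F)(F)F)[CH-:8][N+:4]#[C:1]C(F)(F)F`

The one bond to be made is C1-N7, in the reaction `C/[N:7]=[C:9](\C(F)(F)F)[CH-:8][N+:4]#[C:1]C(F)(F)F>>C[n:7]1[c:9](C(F)(F)F)[cH:8][n:4][c:1]1C(F)(F)F`. As drawn, from left to right, this step is a ring closure of a C-imidoyl nitrile ylide to an imidazole. The reactant is an open chain of five atoms that carries formal charges: N7, which bears a methyl group, is double-bonded to C9; C9 bears a trifluoromethyl group and is singly bonded to C8; C8 carries one hydrogen and the formal negative charge and is singly bonded to N4; N4 carries the formal positive charge and is triple-bonded to C1, the other end of the chain, which bears the second trifluoromethyl group. The product is a neutral imidazole with a five-membered ring. The new bond C1-N7 closes that ring from the five atoms of the chain, and C1 stands between N4 and N7, with the methyl group on N7 and no substituent on N4. The drawing has no bond that breaks. C9-N7 drops to a single bond. C8-C9 rises to a double bond. C1-N4, triple in the reactant, is a double bond in the product. Electronic energies in the gas phase are used throughout; one set of geometries, optimised at B3LYP-D3(BJ)/def2-SVP, serves both levels; by reaction energy is meant the difference between the reactant and the product, each at its lowest located minimum. The reaction energy of this step is -67.8 kcal/mol at B3LYP-D3(BJ)/def2-SVP, -73.1 kcal/mol at ωB97M-V/def2-TZVP: the reaction energy shifts by -5.3 kcal/mol. For this class (77 counted steps), the shift has its median at -7.2 kcal/mol; -8.3 kcal/mol to -6.1 kcal/mol holds eight of ten; this step, one of those counted, lies over that span. Given a further step of the class, the class's rule gives that step's reaction energy at ωB97M-V/def2-TZVP as the one at B3LYP-D3(BJ)/def2-SVP less 7.2 kcal/mol, with a margin of 1.1 kcal/mol, that span's farthest reach from its median; what the margin covers is the shift's spread among the counted steps, not the error of either level. Applied to this step, the rule turns -67.8 kcal/mol into -75.0 kcal/mol (less 7.2 kcal/mol), where ωB97M-V/def2-TZVP gives -73.1 kcal/mol; the difference, 1.9 kcal/mol, is outside the margin; without the median shift the two values lie 5.3 kcal/mol apart.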